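Let us begin with the bonds, and put the step on the board: `CC(=O)Oc1ccc[n:6][c:2]1[N:1]=[N+:8]=[N-:4]>>CC(=O)Oc1ccc[n:6]2[c:2]1[n:1][n:8][n:4]2`. One bond has to be made: N6-N4, which closes between the end nitrogen of the azide group and the ring nitrogen. Nothing breaks as drawn. C2-N1, a single bond in the reactant, gains double-bond character, and N8-N4, drawn as a double bond in the reactant, becomes a bond of the new ring. As drawn, from left to right, this step is an azide-tetrazole ring closure. C2 stands next to N6 in the six-membered ring, and the ester group is attached through oxygen to the ring carbon on the other side of C2. In the product, the six-membered ring carries a fused five-membered ring.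

We have a saddle point for this closure, and the minima on both sides of it, optimised at B3LYP-D3(BJ)/def2-SVP in the gas phase. Every other level on our board is a single point on those same geometries. What does each of those levels give for the barrier? And how far, and in which direction, does each number stand from the one at the level of the geometry? We leave both questions open until the numbers are up.

We need a convention before any energy goes on the board: unless something else is named, an energy here is an electronic energy at B3LYP-D3(BJ)/def2-SVP in the gas phase, and a barrier is counted from the reactant at its lowest located minimum. For this step the calculation finds a barrier of 20.4 kcal/mol in electronic energy above the reactant at its lowest located minimum at B3LYP-D3(BJ)/def2-SVP in the gas phase. The next single point on these structures gives a barrier of 20.9 kcal/mol in electronic energy above the reactant at its lowest located minimum at B3LYP/def2-SVP//B3LYP-D3(BJ)/def2-SVP in the gas phase. Then we change the functional and write down a barrier of 20.6 kcal/mol in electronic energy above the reactant at its lowest located minimum at PBE0-D3(BJ)/def2-SVP//B3LYP-D3(BJ)/def2-SVP in the gas phase. That same functional with the other basis set has a barrier of 19.8 kcal/mol in electronic energy above the reactant at its lowest located minimum at PBE0-D3(BJ)/def2-TZVP//B3LYP-D3(BJ)/def2-SVP in the gas phase. The last functional on our list comes in at a barrier of 21.7 kcal/mol in electronic energy above the reactant at its lowest located minimum at ωB97X-D/def2-SVP//B3LYP-D3(BJ)/def2-SVP in the gas phase.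

Now we turn to the two ends of the step, the reactant and the product, each relaxed on its own. We begin again at the top of the board with a reaction energy of 2.0 kcal/mol in electronic energy between the separate, relaxed molecules of the two sides at B3LYP-D3(BJ)/def2-SVP in the gas phase. The next line carries a reaction energy of 2.4 kcal/mol in electronic energy between the separate, relaxed molecules of the two sides at B3LYP/def2-SVP//B3LYP-D3(BJ)/def2-SVP in the gas phase. Below it we write a reaction energy of -2.3 kcal/mol in electronic energy between the separate, relaxed molecules of the two sides at PBE0-D3(BJ)/def2-SVP//B3LYP-D3(BJ)/def2-SVP in the gas phase. The line after that has a reaction energy of -3.8 kcal/mol in electronic energy between the separate, relaxed molecules of the two sides at PBE0-D3(BJ)/def2-TZVP//B3LYP-D3(BJ)/def2-SVP in the gas phase. The closing entry is a reaction energy of -2.2 kcal/mol in electronic energy between the separate, relaxed molecules of the two sides at ωB97X-D/def2-SVP//B3LYP-D3(BJ)/def2-SVP in the gas phase.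

Back to the barriers, then, and to the differences, taken in the same order as before. Going from B3LYP-D3(BJ)/def2-SVP to B3LYP/def2-SVP//B3LYP-D3(BJ)/def2-SVP, in electronic energy in the gas phase, moves the barrier, counted from the reactant at its lowest located minimum, by 0.6 kcal/mol, which counts as about the same. For the next entry, going from B3LYP-D3(BJ)/def2-SVP to PBE0-D3(BJ)/def2-SVP//B3LYP-D3(BJ)/def2-SVP, in electronic energy in the gas phase, moves the barrier, counted from the reactant at its lowest located minimum, by 0.2 kcal/mol, which counts as about the same. On the line below it, going from B3LYP-D3(BJ)/def2-SVP to PBE0-D3(BJ)/def2-TZVP//B3LYP-D3(BJ)/def2-SVP, in electronic energy in the gas phase, moves the barrier, counted from the reactant at its lowest located minimum, by 0.6 kcal/mol, which counts as about the same. And at the end of our list, going from B3LYP-D3(BJ)/def2-SVP to ωB97X-D/def2-SVP//B3LYP-D3(BJ)/def2-SVP, in electronic energy in the gas phase, raises the barrier, counted from the reactant at its lowest located minimum, by 1.3 kcal/mol.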